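`COC/[C:3](=[N:6]\C)[N:7]=[N+:5]=[N-:2]`

A methyl group sits on N6 and a methoxymethyl group on C3 in `COC/[C:3](=[N:6]\C)[N:7]=[N+:5]=[N-:2]>>COC[c:3]1[n:6](C)[n:2][n:5][n:7]1`. As drawn, from left to right, this step is an azide-tetrazole ring closure.

What is the molecule on the left? It is an open chain: N6 is double-bonded to C3, and C3 carries an azide chain running N7, N5, N2, with a formal plus charge on N5 and a formal minus charge on N2.

What is the molecule on the right? It is a tetrazole, a five-membered ring of four nitrogens and one carbon, and it bears no formal charges.

Which bonds are new, and which are gone? N6-N2 forms, joining the methyl-bearing nitrogen to the terminal nitrogen of the azide chain, and this new bond closes the ring. No bond breaks. With the ring written in localised bonds, N6-C3 and N7-N5 drop to single bonds and C3-N7 rises to a double bond.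

Each reaction energy is the difference between the reactant and the product, each at its lowest located minimum: what the product side has, less what the reactant side has; geometries, harmonic frequencies and energies are all computed at B3LYP-D3(BJ)/def2-SVP in the gas phase; in this class one molecule becomes another; each species counts as an ideal gas at 1 atm, 298.15 K. This step has an electronic reaction energy of -18.3 kcal/mol; in free energy it stands at -15.3 kcal/mol: a correction of +3.0 kcal/mol. +1.9 kcal/mol is the entropy term by itself: with the count of molecules unchanged, translation carries over and rotation nearly so; beside the entropy term stands +1.1 kcal/mol of zero-point energy and thermal enthalpy.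

Whatever the class, over 14,077 computed steps in which one molecule becomes another, the largest with 26 non-hydrogen atoms, the corrections have their median at 0.0 kcal/mol; -1.7 kcal/mol to +2.8 kcal/mol holds four in five; a step of an unknown class can go by its electronic reaction energy alone, give or take 2.8 kcal/mol. Narrowed to this class (401 counted steps) the median correction is +2.2 kcal/mol and four in five fall between +1.9 kcal/mol and +2.7 kcal/mol; this step's own correction lies over that range. On a further step of the class the estimate of the reaction energy in free energy is its electronic reaction energy plus 2.2 kcal/mol, give or take 0.5 kcal/mol (how far that range reaches from its median); the two margins come from how far the corrections scatter; the error of the level itself is in neither.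

This step by the coarser rule: -18.3 kcal/mol unchanged, against -15.3 kcal/mol from the calculation, a gap of 3.0 kcal/mol, outside that rule's margin of 2.8 kcal/mol. With the class's median instead, -18.3 kcal/mol plus 2.2 kcal/mol makes -16.1 kcal/mol, 0.8 kcal/mol away from the computed -15.3 kcal/mol, outside the class's margin of 0.5 kcal/mol; here the class's rule comes nearer.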